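Of the atoms that react in `[CH:8]#[N+:9][S-:5].CC(=O)c1ccc([C:7]#[CH:4])cc1>>CC(=O)c1ccc(-[c:7]2[s:5][n:9][cH:8][cH:4]2)cc1`, C8 carries a hydrogen, C4 carries a hydrogen, and C7 carries a benzene ring with an acetyl group para to the alkyne. As drawn, from left to right, this step is a 1,3-dipolar cycloaddition of a nitrile sulfide to an alkyne. In `[CH:8]#[N+:9][S-:5]` the heavy atoms form an unbranched chain: C8 is triply bonded to N9, and N9 is singly bonded to S5. The formal charges stand as a plus on N9 and a minus on S5, and S5 is the terminal atom of the chain, with no substituent. In `CC(=O)c1ccc([C:7]#[CH:4])cc1` the triple bond C4-C7 belongs to a terminal alkyne: C4 is the end carbon, and C7 is the internal carbon, joined directly to the benzene ring. The acetyl group lies outside the reacting atoms, attached to the ring carbon opposite the one that bears C7, and its carbon-oxygen double bond is drawn alike on both sides of the arrow. The two ends of the chain meet the two alkyne carbons: C8 bonds to C4, and S5 bonds to C7. These are the two bonds that form, and each joins one molecule to the other. Two further bonds change order: C8-N9 drops to a double bond, and C4-C7 drops to a double bond. In the product `CC(=O)c1ccc(-[c:7]2[cH:4][cH:8][n:9][s:5]2)cc1` the new ring is a five-membered isothiazole, and the formal charges are gone; C7 now bears S5 and the benzene ring, C4 and C8 each keep their hydrogen, and N9 lies between S5 and C8. Counted from the separated molecules: electronic energies, gas phase, geometries from B3LYP-D3(BJ)/def2-SVP throughout. The barrier of this step: 5.3 kcal/mol at B3LYP-D3(BJ)/def2-SVP; 7.2 kcal/mol at B3LYP-D3(BJ)/def2-TZVP; the move, +1.9 kcal/mol. The class's own record, 298 steps computed alike: a median move of +2.4 kcal/mol, eight of ten from +1.8 kcal/mol to +3.4 kcal/mol: this step lies inside that span. For a next step of this class computed alike: add the class's median to the barrier at B3LYP-D3(BJ)/def2-SVP and allow for 1.0 kcal/mol: so near the sum came to the barrier at B3LYP-D3(BJ)/def2-TZVP in eight of ten or more of these steps. This step's own sum, 7.7 kcal/mol, misses its barrier at B3LYP-D3(BJ)/def2-TZVP by 0.5 kcal/mol: within the allowance.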